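The discussion starts at the reactant end of the path, before any bond has started to change. The reaction as drawn is `COC(=O)[C:9](C#N)=[N+:2]=[N-:7].C/[CH:1]=[CH:4]/C#N>>COC(=O)[C@:9]1(C#N)[N:2]=[N:7][C@@H:4](C#N)[C@@H:1]1C`. As drawn, from left to right, this step is a 1,3-dipolar cycloaddition of a diazo compound to an alkene.

The diazo partner is `COC(=O)[C:9](C#N)=[N+:2]=[N-:7]`, methyl cyanodiazoacetate. Its carbon C9 carries no hydrogen. C9 bears a methyl ester group and a cyano group, and a drawn double bond joins it to N2. N2 bears the formal positive charge and is joined in turn to the terminal nitrogen N7, which bears the formal negative charge. The alkene partner is `C/[CH:1]=[CH:4]/C#N`, crotononitrile, drawn as the trans isomer. Its double bond links C1 and C4. C1 bears a methyl group and a hydrogen, and C4 bears a cyano group and a hydrogen.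

Two new bonds are made in this step. C9-C1 forms between the diazo carbon and the alkene carbon that bears the methyl group. N7-C4 forms between the terminal nitrogen and the alkene carbon that bears the cyano group. C9-N2 drops to a single bond, and C1-C4 drops to a single bond. N2-N7 is drawn as a double bond on both sides of the reaction. Neither nitrogen leaves, and the formal charges of the diazo group are absent from the drawn product.

That product is `COC(=O)[C@:9]1(C#N)[N:2]=[N:7][C@@H:4](C#N)[C@@H:1]1C`, a ring of five atoms that runs C9, N2, N7, C4, C1 and back to C9. C9 keeps its methyl ester group and its cyano group, and it now stands between N2 and C1. C4 keeps its cyano group and stands between N7 and C1. C1 keeps its methyl group. As drawn, C9, C4 and C1 are all stereocentres.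

Between these two ends lies the saddle point, where the reacting atoms form a ring of five atoms and the ester carbonyl group is s-cis to the C9-N2 bond. How far have the two forming bonds come at that point, and where does this step stand among its like?

At B3LYP-D3(BJ)/def2-SVP in the gas phase: electronic energies, counted from the complex of the two partners; a bond's progress is the share made of its change in Wiberg bond order between the path's two ends. The barrier comes to 26.4 kcal/mol, the reaction energy to -6.1 kcal/mol. At the saddle point C9-C1 measures 2.16 Å (bond order 0.41) and N7-C4 measures 2.14 Å (bond order 0.37). There the two forming bonds have come 41% of their way on the mean; in its class, 657 steps computed alike, the median is 34% and eight of ten lie between 27% and 39%: this step lies over the upper end of that span. Of these steps the half with a reaction energy of -23.3 kcal/mol or under has its saddle points at a median of 32%, the other half at 37%: in this class the bonds have come less far at the saddle points of the more downhill steps; this step is of the less downhill half. Three classes, computed alike and ordered by their median reaction energies, each with that median and, behind it, the median of how far the bonds have come at its saddle points: a loss of carbon dioxide from a dioxazolone to an isocyanate (the Lossen type), 65 steps: -46.0 kcal/mol, 45%; this step's class, 657 steps: -23.3 kcal/mol, 34%; a Nazarov cyclisation, 34 steps: -2.8 kcal/mol, 45%. In this step's class the bonds have come within 7 points of the class's median in eight of ten or more of the steps: so much to allow for on a next step of the class; less far the more downhill that next step is. This step's reaction energy is better taken from ωB97M-V/def2-TZVP, which on the same geometries gives -14.4 kcal/mol. At ωB97M-V/def2-TZVP the median reaction energy for this step's class would be about -31 kcal/mol in place of -23.3 kcal/mol.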